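Which number do you mean when you say "the barrier" of this step?

Start with the drawing: `C[C:1](=[CH2:7])[CH-:2][N+:3]#[C:9]c1ccc([N+](=O)[O-])cc1>>C[C:1]1=[CH:2][N:3]=[C:9](c2ccc([N+](=O)[O-])cc2)[CH2:7]1`. On the left, C1 carries a methyl group and a double bond to the methylene end, C7. Beside C1 stands C2, which holds one hydrogen and the formal negative charge. C2 is joined to N3, which holds the formal positive charge. N3 is triply bonded to C9, and C9 carries the para-nitrophenyl ring. So the two ends of the chain are C7 and C9, and the one new bond is C9-C7. The drawn product holds a five-membered ring. Within that ring, C2-C1 rises to a double bond and C1-C7 drops to a single bond, while C9-N3 goes from triple to double as drawn.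

The step drawn here, read from left to right, is a 1,5-electrocyclisation of a C-vinyl nitrile ylide.

Three things are open. How high is the saddle point? From which structure do we count? And how far does the figure depend on the level of theory?

Let us fix the terms of the count: unless something else is named, an energy here is an electronic energy at ωB97M-V/def2-TZVP on geometries from B3LYP-D3(BJ)/def2-SVP in the gas phase, and a barrier is counted from the reactant at its lowest located minimum. With that settled, the calculation finds a barrier in electronic energy above the reactant at its lowest located minimum at ωB97M-V/def2-TZVP//B3LYP-D3(BJ)/def2-SVP in the gas phase that comes to 9.7 kcal/mol.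

That zero is one starting point. The path of the step begins at a minimum of its own, the one at its reactant end. The same saddle point has a barrier in electronic energy above the minimum at the reactant end of the path at ωB97M-V/def2-TZVP//B3LYP-D3(BJ)/def2-SVP in the gas phase that comes to 8.2 kcal/mol.

Now keep the geometries and change only the level. The barrier in electronic energy above the reactant at its lowest located minimum in the gas phase, always with the saddle point and the minima on both sides as optimised at B3LYP-D3(BJ)/def2-SVP, comes to 13.0 kcal/mol at B3LYP-D3(BJ)/def2-SVP, 12.5 kcal/mol at M06-2X/6-311+G(d,p), 11.9 kcal/mol at ωB97X-D/def2-TZVP and 9.7 kcal/mol at ωB97M-V/def2-TZVP. Each of these can be set beside the level that supplied the geometries. Going from B3LYP-D3(BJ)/def2-SVP to M06-2X/6-311+G(d,p)//B3LYP-D3(BJ)/def2-SVP, in electronic energy in the gas phase, moves the barrier, counted from the reactant at its lowest located minimum, by 0.5 kcal/mol, which counts as about the same. Take the next level in the row. Going from B3LYP-D3(BJ)/def2-SVP to ωB97X-D/def2-TZVP//B3LYP-D3(BJ)/def2-SVP, in electronic energy in the gas phase, lowers the barrier, counted from the reactant at its lowest located minimum, by 1.1 kcal/mol.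

And where does the step lead? The step has a -53.9 kcal/mol reaction energy in electronic energy between the minima at the two ends of the path at ωB97M-V/def2-TZVP//B3LYP-D3(BJ)/def2-SVP in the gas phase. The path shows a -44.9 kcal/mol reaction energy in electronic energy between the minima at the two ends of the path at B3LYP-D3(BJ)/def2-SVP in the gas phase.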